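The step is drawn as `[CH2:9]=[CH:3]CN(c1c(ccc([c:7]1)C)OC)C(O[C@@H]1C[C@@]23CC(C[C@]3(CCCC2)C1)=O)=O>>[C@@H]1(C[C@@]23[C@@](CC(=O)C3)(C1)CCCC2)OC(N1C[C@H:3]([c:7]2c(C)ccc(OC)c21)[CH2:9])=O`. C7 is the ring carbon that carries the unpaired electron, and it has two ring neighbours: one bears a methyl group, the other bears the nitrogen. That nitrogen holds two other groups, a carbamate group and an allyl group, whose methylene is joined to C3. C3 is the inner carbon of the double bond, and C9 is its terminal methylene. A methoxy group stands on the other ring neighbour of the nitrogen-bearing carbon. As drawn, the step is a five-membered ring closure by an aryl radical on an allyl group. Between reactant and product one bond forms, C3-C7, and C9-C3 becomes a single bond; in the product the unpaired electron is drawn on C9, outside the new ring.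

The drawing leaves several questions open. How far apart are C3 and C7 at the saddle point, how much has C9-C3 lengthened there, how high does the barrier lie, and where does the step end?

The transition state has C3-C7 measuring 2.31 Å in the transition state, beside C9-C3 measuring 1.35 Å in the transition state. For comparison, the reactant has C9-C3 measuring 1.32 Å at the path's start. The product has a C3-C7 distance of 1.53 Å at the product end, together with C9-C3 measuring 1.49 Å in the path's last minimum.

How high, then, is the climb to that transition state? For the energetics, the measure is gas-phase electronic energy, from the reactant-side minimum. The energies and coordinates were obtained with a neural network potential named OrbMol v2. The calculation shows a barrier that comes to 5.9 kcal/mol. For the step as a whole it gives a reaction energy that comes to -31.5 kcal/mol between the path's two minima. A single initial conformer stands behind the barrier. The potential imitates ωB97M-V in def2-TZVPD.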